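`[H]/N=[C:8](/C)[O:4][CH2:7][C:9](=C)C`

Student: From one reactant, which bonds change in each of the two channels, and how high does each barrier come out?

Begin with the reactant as drawn, `[H]/N=[C:8](/C)[O:4]C[C:9](C)=[CH2:6]`. C8 is the carbon of the carbon-nitrogen double bond; it bears a methyl group and the oxygen O4. O4 is bonded to a methylene carbon, called C7 in channel 2, and that carbon is bonded to C9. C9 bears a methyl group and a double bond to the terminal methylene carbon C6.

Channel 1 is `[H]/N=[C:8](/C)[O:4]C[C:9](C)=[CH2:6]>>[H]/N=[C:8](/C)[CH2:6][C:9]1(C)C[O:4]1`. C8-C6 forms, C9-O4 forms and C8-O4 breaks, while C9-C6 drops to a single bond. The product holds a three-membered ring of O4, C9 and the methylene carbon between them.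

Channel 2 is `[H]/N=[C:8](/C)[O:4][CH2:7][C:9](=C)C>>[O:4]=[CH2:7].[H]/N=[C:8](\C)[C:9](=C)C`. C8-C9 forms, C7-C9 breaks and C8-O4 breaks, while C7-O4 rises to a double bond. Two molecules stand on the product side, `C=O` and `[H]/N=C(\C)C(=C)C`.

A forecaster who saw only the structures weighed the two. The forecaster reasoned that channel 1 gives up only the alkene pi bond besides the carbon-oxygen bond at C8, and that two new sigma bonds repay this. It expected the methyl group on C9 to support positive character there as O4 comes near. For channel 2 the forecaster argued that two sigma bonds are cleaved against one formed, and that the conjugation of the unsaturated product would arrive too late to help. The forecaster expected that channel 1 would have the lower barrier, with a gap between the two.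

A convention for the energies: unless something else is named, an energy here is an electronic energy at B3LYP-D3/TZVP in the gas phase, and a barrier is counted from the reactant as the data set optimised it on its own. The energies are the RGD1 data set's own, at B3LYP-D3/TZVP; the set assigned each saddle point to its reaction with a trained classifier and reports no path followed from any of them at a DFT level; bond orders and charges are ours, at B3LYP-D3(BJ)/def2-SVP on the data set's geometries. On which barrier lies below: the blind forecast that channel 1 would have the lower barrier holds: the barrier in electronic energy at B3LYP-D3/TZVP in the gas phase (above the reactant as the data set optimised it on its own) on channel 2, 94.2 kcal/mol, is higher than that on channel 1, 73.4 kcal/mol. As for the size of the gap, the blind forecast of 8.0 kcal/mol for the gap by which channel 1 would lie below the other, both barriers taken in electronic energy at B3LYP-D3/TZVP in the gas phase (above the reactant as the data set optimised it on its own), came out 12.8 kcal/mol too small.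

Now the two saddle points. In each, the reacting atoms form a ring of four atoms. The optimised structure of channel 1 has C8-C6 at 1.89 Å and C9-O4 at 2.05 Å and C8-O4 at 1.93 Å at the transition state of channel 1. In channel 2 the calculation finds C8-C9 at 1.80 Å and C7-C9 at 1.76 Å and C8-O4 at 1.89 Å at the transition state of channel 2. The bond common to both channels can be set side by side: C8-O4 at the transition state of channel 2, 1.89 Å, is shorter than that bond at the transition state of channel 1, 1.93 Å.

How far has each bond come? One note on terms: bond orders are Wiberg bond orders in the IAO basis and charges are IAO charges, at B3LYP-D3(BJ)/def2-SVP on the data set's geometries. In channel 1, C8-C6 is further along than C9-O4 at the transition state of channel 1, and at the transition state of channel 1, C9-O4 is less advanced than C8-O4. In channel 2, C8-C9 is further along than C7-C9 at the transition state of channel 2. On where the saddle points stand between the two sides: the transition state is central in both channels.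

The product sides: the reaction energy in electronic energy at B3LYP-D3/TZVP in the gas phase (between the molecules of the two sides, each as the data set optimised it on its own) on channel 1, 14.6 kcal/mol, is lower than that on channel 2, 19.9 kcal/mol.

Last, the verdict on the barriers. Channel 1 has the lower barrier of the two channels told here, and the barrier in electronic energy at B3LYP-D3/TZVP in the gas phase (above the reactant as the data set optimised it on its own) of channel 2 lies 20.8 kcal/mol above that of channel 1.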